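Which bonds change in the step `C[Si](C)(C)C/[CH:7]=[CH:4]\[CH2:2][N:9]=[N+:8]=[N-:3]>>C[Si](C)(C)C[C@@H:7]([CH:4]=[CH2:2])[N:3]=[N+:8]=[N-:9]`, and what barrier does the calculation give for it? N3-C7 has to be made and N9-C2 has to be broken. As drawn, from left to right, this step is a [3,3]-sigmatropic shift of an allylic azide (Winstein rearrangement). The reactant `C[Si](C)(C)C/[CH:7]=[CH:4]\[CH2:2][N:9]=[N+:8]=[N-:3]` is an open chain with an azide group at one end and a trimethylsilyl group at the other. The azide is attached to the methylene carbon C2 through N9; N8 stands in the middle of the three nitrogens with the formal positive charge, and the terminal atom N3 has the formal negative charge. C2 is joined by a single bond to C4, and C4 by a double bond, drawn cis, to C7. Besides its hydrogen, C7 bears a methylene group that carries the silicon. C4-C7 drops to a single bond and C2-C4 rises to a double bond. In the product `[CH2:2]=[CH:4][C@H:7](C[Si](C)(C)C)[N:3]=[N+:8]=[N-:9]`, C2 is the terminal methylene of a new vinyl group. C7 is a new stereocentre bearing hydrogen, the vinyl group, the silylmethyl group and the azide, attached through N3, with N9 as the terminal atom carrying the formal negative charge. Counted from the reactant at its lowest located minimum: electronic energies, gas phase, geometries from B3LYP-D3(BJ)/def2-SVP throughout. Between B3LYP-D3(BJ)/def2-SVP and B3LYP-D3(BJ)/def2-TZVP this step's barrier moves by -2.5 kcal/mol: from 24.0 kcal/mol to 21.5 kcal/mol. Over 71 steps of the class, computed alike, that change has a median of -2.2 kcal/mol; its middle eight tenths run from -2.6 kcal/mol to -1.6 kcal/mol: this step lies inside that span. For a next step computed alike expect the barrier at B3LYP-D3(BJ)/def2-TZVP within 0.6 kcal/mol of its barrier at B3LYP-D3(BJ)/def2-SVP plus the class's median: in the class itself that held for eight of ten or more of the steps. If nothing is added, this step's barrier at B3LYP-D3(BJ)/def2-SVP is 2.5 kcal/mol off the one at B3LYP-D3(BJ)/def2-TZVP; with the median added the sum reads 21.8 kcal/mol and misses by 0.3 kcal/mol: within the allowance. This step does not belong to the 71 steps counted.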